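Which groups sit on or next to the reacting atoms in `Brc1ccc([C@H:4]2[CH:2]=[CH:7][CH2:1][N:3]=[N:8]2)cc1>>Brc1ccc(/[CH:4]=[CH:2]\[CH:7]=[CH2:1])cc1.[N:3]#[N:8]`?

The step drawn here, read from left to right, is a retro-Diels-Alder loss of dinitrogen from a 3,6-dihydropyridazine to a diene.

The reactant is a ring of six atoms, read round as C4, C2, C7, C1, N3 and N8. C4 carries one hydrogen and a para-bromophenyl group, and it is the one stereocentre drawn. C1 is a methylene. C2 and C7 each carry one hydrogen and share the carbon-carbon double bond of the ring. N3 and N8 carry nothing beyond their ring bonds and share a double bond.

Which bonds break? C4-N8 breaks, and C1-N3 breaks. The two nitrogens leave as one molecule, dinitrogen, in which N3-N8 is drawn triple.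

What becomes of the four carbons? C4-C2 rises to a double bond. C7-C1 rises to a double bond. C2-C7 drops to a single bond. The product is an open chain in the order C4, C2, C7, C1.

How is the double bond at C4 drawn? The aryl group on C4 and C7 on C2 stand cis across C4-C2.

Every structure stays as optimised in the gas phase; a solvent model changes the energy alone; a barrier is counted from the reactant at its lowest located minimum; one level serves throughout, B3LYP-D3(BJ)/def2-SVP, and the energies are electronic.

In the gas phase this step's barrier is 8.5 kcal/mol; in a conductor-like polarizable continuum model of acetonitrile it is 10.7 kcal/mol, and the shift is +2.2 kcal/mol.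

Looking at all 345 counted steps of this class, a median shift of +1.9 kcal/mol is found, and a span of +0.8 kcal/mol to +2.3 kcal/mol for eight of ten; this step, itself counted, lies within that span.

With a further step of the class in view, the class's rule gives that step's barrier in the conductor-like model of acetonitrile as the one in the gas phase plus 1.9 kcal/mol; the margin that goes with the estimate is 1.1 kcal/mol (so far does the span reach from its median); the margin speaks of the shift alone and leaves open whether the continuum model is right; the margin of this class is larger than half of its median shift (1.1 kcal/mol against 1.9 kcal/mol): in eight of ten counted steps the barrier shifts the same way, by +0.8 kcal/mol at one end and +2.3 kcal/mol at the other.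

This step's barrier by the rule is 8.5 kcal/mol plus 1.9 kcal/mol, which is 10.4 kcal/mol, and the calculation in the conductor-like model of acetonitrile has 10.7 kcal/mol, and that leaves 0.3 kcal/mol, inside the margin; without the 1.9 kcal/mol of the rule the gap is 2.2 kcal/mol.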